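`CCO[C:9]1=[CH:7][CH:1]=[CH:5][C@@H:8]1[SiH:6](C)C`

The bond to be made is Si6-C5 and the bond to be broken is Si6-C8, in the reaction `CCO[C:9]1=[CH:7][CH:1]=[CH:5][C@@H:8]1[SiH:6](C)C>>CCO[C:9]1=[CH:8][C@@H:5]([SiH:6](C)C)[CH:1]=[CH:7]1`. As drawn, from left to right, this step is a [1,5]-sigmatropic shift of a silyl group around a cyclopentadiene ring.

The reactant is a five-membered carbon ring made up of C9, C7, C1, C5 and C8. Two double bonds stand in this ring as drawn, C7-C9 and C5-C1, and the single bond C1-C7 lies between them. C8 is the one saturated ring atom. It is a stereocentre as drawn, bonded to C5 and C9 within the ring, and it bears one hydrogen and the silicon atom Si6. Si6 bears two methyl groups and one hydrogen, and these three stay on silicon throughout the step. C9 bears an ethoxy group, attached through oxygen, and has no hydrogen. C7, C1 and C5 each bear one hydrogen. C8 and C5 are direct neighbours in the ring, and the bond between them is single on both sides of the reaction. Silicon therefore changes its carbon partner within the ring, and no atom enters or leaves the molecule.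

The double bonds of the ring change places along with silicon. C8-C9 rises to a double bond, and so does C1-C7. C7-C9 drops to a single bond, and so does C5-C1. In the product, an isomer of the reactant, C5 is the saturated ring atom and the stereocentre, bearing one hydrogen and the dimethylsilyl group, while C8 keeps its one hydrogen and the ethoxy group stays on C9.

On geometries from B3LYP-D3(BJ)/def2-SVP throughout: electronic energies in the gas phase, with barriers from the reactant at its lowest located minimum. From B3LYP/def2-SVP to B3LYP-D3(BJ)/def2-SVP this step's barrier goes from 19.7 kcal/mol to 19.4 kcal/mol: by -0.3 kcal/mol. Of its class 212 steps are computed alike: for them that move has a median of -0.4 kcal/mol, and eight of ten lie between -1.1 kcal/mol and +0.4 kcal/mol: this step lies inside that span. Between B3LYP/def2-SVP and B3LYP-D3(BJ)/def2-SVP the class's median move is small, -0.4 kcal/mol: on a next step of this class computed alike it is the allowance that counts: 0.8 kcal/mol around the barrier at B3LYP/def2-SVP with the median added, as in eight of ten or more of these steps. Held against this step: the sum, 19.3 kcal/mol, lies 0.1 kcal/mol from the barrier at B3LYP-D3(BJ)/def2-SVP, 19.4 kcal/mol: inside the allowance.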